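In `CCO[C@@H:8]1[CH:2]=[N:7][CH2:6]1>>CCO/[CH:8]=[CH:2]/[N:7]=[CH2:6]`, an ethoxy group sits on C8 through its oxygen atom, and C8 carries one hydrogen as well. C2, next to it, carries one hydrogen and no other group. N7 carries no hydrogen and no substituent. C6 is a methylene carbon, with two hydrogens. No atom of either structure bears a formal charge.

What holds these atoms together in the reactant? The reactant `CCO[C@@H:8]1[CH:2]=[N:7][CH2:6]1` contains a four-membered ring of three carbons and one nitrogen. Going round it, C8 is joined to C2 by a single bond, C2 to N7 by a double bond, N7 to C6 by a single bond, and C6 back to C8 by a single bond.

What has gone in the product? The product `[CH2:6]=[N:7]/[CH:2]=[CH:8]/OCC` is an open chain. Its ends are the ethoxy group and the methylene carbon C6, and C8 and C6 no longer share a bond, so C8-C6 breaks and the ring opens.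

What becomes of the other ring bonds? C8-C2 rises to a double bond. N7-C6 rises to a double bond as well. C2-N7 drops to a single bond. The chain as drawn therefore has two double bonds with a single bond between them, and the ethoxy oxygen and N7 stand trans across C8-C2.

Does anything else change? Reactant and product hold the same atoms, so this is the ring opening of one molecule. Each carbon keeps its hydrogens, and the ethoxy group stays on C8.

How high is the pass between these two structures?

Energies are electronic, at B3LYP-D3(BJ)/def2-SVP; the barrier is counted from the minimum at the reactant end of the path; each number in a solvent rests on single points at the gas-phase geometries and is set against the gas phase; 0.5 kcal/mol or less counts as about the same. The calculation gives this ring opening a barrier of 23.9 kcal/mol in the gas phase.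

Acetonitrile lowers the barrier by 0.1 kcal/mol in the conductor-like model and raises it by 0.6 kcal/mol in SMD: the first counts as about the same as in the gas phase. Toluene leaves the barrier unchanged to the tenth of a kcal/mol in the conductor-like model and raises it by 0.6 kcal/mol in SMD: the first counts as about the same as in the gas phase. Acetonitrile and toluene leave the barrier about where the other does, 0.1 kcal/mol apart, both in the conductor-like model.

Charges are IAO charges. The labelled atoms are the ring atoms C8, which bears the ethoxy group, C2, N7 and C6; at them C8-C6 breaks, C8-C2 and N7-C6 rise to double bonds, and C2-N7 drops to a single bond. At the transition state the labelled atoms bear about as much charge, signs aside, as at the reactant end of the path. In every 100 steps computed alike whose labelled atoms bear about as much charge, signs aside, at the transition state, acetonitrile in the conductor-like model lowers the barrier in 48, raises it in 17 and leaves it about the same in 35: this step belongs to the 35 with about the same barrier; in SMD acetonitrile raises this step's barrier.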